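`C[Si](C)(C)[C:8]1=[CH:9][C@@H:3](C)[S:7](=O)(=O)[CH2:2]1>>C[Si](C)(C)[C:8](/[CH:9]=[CH:3]/C)=[CH2:2].O=[S:7]=O`

`C[Si](C)(C)O[C:8]1=[CH:9][C@@H:3](C)[S:7](=O)(=O)[CH2:2]1>>C[Si](C)(C)O[C:8](/[CH:9]=[CH:3]/C)=[CH2:2].O=[S:7]=O`

Each of the two reactions drawn here, read from left to right, is a cheletropic loss of sulfur dioxide from a 3-sulfolene to a diene.

In the trimethylsilyl member and the trimethylsiloxy member alike, the ring and the bonds that change are the same. Each starting molecule is a five-membered ring with one sulfur atom in it, and that sulfur carries two oxygens. Going round the ring from S7, you meet the methylene carbon C2, then C8, then C9, then C3, which carries a methyl group and is bonded back to S7. C9-C8 is the ring double bond. In both reactions C3-S7 and C2-S7 break, and the carbon skeleton stays in one piece. C8-C2 rises to a double bond, C3-C9 rises to a double bond, and C9-C8 drops to a single bond. The one thing changed is the group on C8. The trimethylsilyl member has its silicon bonded straight to C8; the trimethylsiloxy member has an oxygen on C8 and the silicon on that oxygen. C8 is an atom whose bonds to C2 and C9 change order, and it sits next to C2, one end of a breaking bond. The products are sulfur dioxide and an open-chain diene that keeps the group on C8 and the methyl on C3.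

No lower barrier is named where the two lie within 1.0 kcal/mol; every barrier below is an electronic energy in the gas phase; a barrier means, for both members, the height above the reactant at its lowest located minimum; the geometries come from B3LYP-D3(BJ)/def2-SVP for both levels.

At B3LYP-D3(BJ)/def2-SVP, the trimethylsilyl member has a barrier of 18.8 kcal/mol and the trimethylsiloxy member one of 15.1 kcal/mol; the gap is 3.7 kcal/mol, and the lower barrier is the trimethylsiloxy member's.

At ωB97M-V/def2-TZVP one finds a barrier of 33.2 kcal/mol for the trimethylsilyl member and of 29.4 kcal/mol for the trimethylsiloxy member: the two lie 3.8 kcal/mol apart, and the trimethylsiloxy member has the lower barrier.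

From B3LYP-D3(BJ)/def2-SVP to ωB97M-V/def2-TZVP the trimethylsilyl member's barrier moves by +14.4 kcal/mol and the trimethylsiloxy member's by +14.3 kcal/mol; the trimethylsiloxy member's barrier less the trimethylsilyl member's makes a gap of -3.7 kcal/mol before the change and of -3.8 kcal/mol after, a move of 0.1 kcal/mol.

Across 438 counted pairs of 294 reactions in this class, a gap moves by 0.6 kcal/mol in the median where a barrier moves by 13.9 kcal/mol (sizes alone), and by 1.2 kcal/mol or less in eight pairs of ten; counted over the 266 pairs whose gap is called at B3LYP-D3(BJ)/def2-SVP: the same order at ωB97M-V/def2-TZVP in 229, the other order in none, too close to call in 37; this pair is one of those counted.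

When a further pair of the class is taken up, the estimate of the gap at ωB97M-V/def2-TZVP is the gap at B3LYP-D3(BJ)/def2-SVP, to within 1.2 kcal/mol in eight cases of ten; a single barrier is another matter: its median move, 13.9 kcal/mol, is at least twice the gap's, 0.6 kcal/mol; these numbers leave aside how near either level comes to the truth.

With 0.1 kcal/mol, the move of this pair's gap lies within the allowance of 1.2 kcal/mol; the trimethylsiloxy member has the lower barrier at B3LYP-D3(BJ)/def2-SVP and at ωB97M-V/def2-TZVP alike: the order holds.

How often such an estimate holds was counted on some computed cases of the class; for further cases it may hold less often.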